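The 1,3-dioxolan-2-yl member: `C[C@@H:2](C1OCCO1)[C:6](=O)[CH:3]=[N+:1]=[N-:8]>>C[C@@H:2](C1OCCO1)[CH:3]=[C:6]=O.[N:1]#[N:8]`

The cyanomethyl member: `C[C@@H:2](CC#N)[C:6](=O)[CH:3]=[N+:1]=[N-:8]>>C[C@@H:2](CC#N)[CH:3]=[C:6]=O.[N:1]#[N:8]`

The two reactions shown share their class: either one, taken from left to right as drawn, is a Wolff rearrangement.

One swap separates the two: the 1,3-dioxolan-2-yl member carries a 1,3-dioxolan-2-yl group on C2, and the cyanomethyl member carries a cyanomethyl group there. Left-hand side, both members: one molecule, a diazo ketone, with C2 bonded to the carbonyl carbon C6, C6 bonded to C3, and the chain N1 and N8 on C3. N1 has the formal positive charge, N8 the formal negative one. Right-hand side, both members: two molecules, a ketene and dinitrogen, the latter made of N1 and N8. Bonds, told once for both: C2-C3 is new, while C2-C6 and C3-N1 are gone. C6-C3 is single on the left and double on the right. N1-N8 is double on the left and triple on the right. Now the group's place: on both sides of each reaction it stands on C2, itself an atom whose bonds change. In the 1,3-dioxolan-2-yl member, C2 holds the ring carbon between the two oxygens of a five-membered ring. In the cyanomethyl member, C2 holds a methylene carbon, and the cyano group stands on that methylene, one atom further off.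

The level B3LYP-D3(BJ)/def2-SVP and the gas phase are common to the four reaction energies; the four numbers rest on the structures optimised at B3LYP-D3(BJ)/def2-SVP, on which the harmonic frequencies are computed at the same level; either member's reaction energy is a difference between the separate, relaxed molecules of the two sides: right-hand side less left-hand side; lower means further towards the negative; at 1.0 kcal/mol or less apart, two reaction energies are too close to call; each free energy is that of ideal gases at 1 atm and 298.15 K; where one molecule becomes two, vibration is traded for the free motion of a further molecule, and the entropy so gained puts the reaction energy in free energy below the electronic one.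

In electronic energy the 1,3-dioxolan-2-yl member shows a reaction energy of -23.1 kcal/mol, the cyanomethyl member one of -21.7 kcal/mol, so that the 1,3-dioxolan-2-yl member lies 1.4 kcal/mol lower.

The reaction energies in free energy are -35.6 kcal/mol (the 1,3-dioxolan-2-yl member) and -33.9 kcal/mol (the cyanomethyl member); the difference comes to 1.7 kcal/mol, and the lower value belongs to the 1,3-dioxolan-2-yl member.

Subtracting the 1,3-dioxolan-2-yl member's reaction energy from the cyanomethyl member's gives the energy of a formal exchange: the cyanomethyl member's reaction forwards, the 1,3-dioxolan-2-yl member's backwards.

The shifts from electronic energy to free energy are -12.5 kcal/mol (the 1,3-dioxolan-2-yl member) and -12.2 kcal/mol (the cyanomethyl member); the difference was +1.4 kcal/mol and becomes +1.7 kcal/mol: a change of 0.3 kcal/mol.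

Within the class (135 counted pairs from 108 reactions), signs aside, the median is 12.5 kcal/mol for a reaction energy's shift and 0.4 kcal/mol for a difference's change, and 0.7 kcal/mol bounds the change in eight pairs out of ten; 63 pairs can be ranked in electronic energy, and in free energy the ranking is unchanged in 48, reversed in none and lost, as too close, in 15; the pairs counted for the class include this pair.

For a pair of the class that was not counted, no correction is applied: the difference in electronic energy is taken over in free energy, and eight times out of ten that misses by 0.7 kcal/mol or less; in 48 of the 63 ranked pairs the lower member stays the same; for a single reaction energy the median shift is 12.5 kcal/mol: at least twice a difference's 0.4 kcal/mol; whether the harmonic treatment is right in itself, these counts do not say.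

This pair: a change of 0.3 kcal/mol in the difference, within the 0.7 kcal/mol that covers eight pairs in ten; in electronic energy as in free energy, the lower reaction energy belongs to the 1,3-dioxolan-2-yl member.

How often such an estimate holds was counted on some computed cases of the class; for further cases it may hold less often.

With the geometries unchanged, a better level, ωB97M-V/def2-TZVP, gives electronic reaction energies of -35.0 kcal/mol for the 1,3-dioxolan-2-yl member and -32.6 kcal/mol for the cyanomethyl member.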